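The question, for the step `C[Si:3](C)(C)[CH2:8][C:5](c1ccc(C#N)cc1)=[O:6]>>C[Si:3](C)(C)[O:6][C:5](c1ccc(C#N)cc1)=[CH2:8]`, is which bonds change between which atoms, what barrier two calculations on one set of geometries give, and what that allows for a next step of its class.

The bond Si3-O6 has to form and the bond Si3-C8 has to break, while C8-C5 rises to a double bond and C5-O6 drops to a single bond. As drawn, from left to right, this step is a 1,3-shift of a silyl group from carbon to oxygen.

The reactant `C[Si:3](C)(C)[CH2:8][C:5](=[O:6])c1ccc(C#N)cc1` is a ketone. Its carbonyl group joins C5 to O6 by a double bond, and O6 bears nothing else. C5 carries two other substituents: the methylene carbon C8 and a benzene ring. That six-membered ring has a cyano group on the carbon opposite its point of attachment to C5. C8 bears two hydrogens and is bonded to C5 on one side and to Si3 on the other. Si3 bears three methyl groups besides C8. The four atoms Si3, C8, C5 and O6 form an open chain in the reactant, with silicon at one end and oxygen at the other. The silyl group therefore has to pass from one end of that chain to the other. The three methyl groups remain on Si3, the two hydrogens remain on C8, and the benzene ring with its cyano group remains on C5.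

In the product `[CH2:8]=[C:5]([O:6][Si:3](C)(C)C)c1ccc(C#N)cc1`, what is new is the bond from Si3 to O6 and the double bond between C8 and C5. O6 now links Si3 to C5, and C8 is a terminal methylene end.

Barriers from the reactant at its lowest located minimum, in electronic energy, in the gas phase, on geometries optimised at B3LYP-D3(BJ)/def2-SVP. -1.5 kcal/mol: by so much this step's barrier moves from B3LYP-D3(BJ)/def2-SVP, 34.0 kcal/mol, to B3LYP-D3(BJ)/def2-TZVP, 32.5 kcal/mol. Of its class 118 steps are computed alike: for them that move has a median of -1.6 kcal/mol, and eight of ten lie between -2.1 kcal/mol and -1.2 kcal/mol: this step lies inside that span. In eight of ten or more of these steps the class's median, added to the barrier at B3LYP-D3(BJ)/def2-SVP, gave the barrier at B3LYP-D3(BJ)/def2-TZVP to within 0.5 kcal/mol: on a next step of the class computed alike allow for that much. On this step itself 34.0 kcal/mol with the median added gives 32.4 kcal/mol, 0.1 kcal/mol from the 32.5 kcal/mol at B3LYP-D3(BJ)/def2-TZVP: within that allowance; without the median added the miss is 1.5 kcal/mol; this step is one of the 118 steps counted.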